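Read off the drawing first: `C/[CH:8]=[CH:2]\[CH:4]=[CH2:3].c1coc([CH:9]=[O:1])n1>>C[C@H:8]1[CH:2]=[CH:4][CH2:3][C@@H:9](c2ncco2)[O:1]1`. The diene `[CH2:3]=[CH:4]/[CH:2]=[CH:8]\C` has a methyl group on C8, and C3 is a bare methylene end. The aldehyde carbon C9 carries the group that varies, so the change sits right on an atom that gains a bond: oxazol-2-yl in `[O:1]=[CH:9]c1ncco1`, acetoxymethyl in `CC(=O)OC[CH:9]=[O:1]`. Two bonds form, C3-C9 and C8-O1, and a six-membered ring with one oxygen closes. C4-C2 rises to a double bond, while C3-C4, C2-C8 and C9-O1 each drop to a single bond. In both members the path is exo and the reacting atoms form a ring of six atoms.

The forecaster reasoned that the diene would push electrons into the empty orbital of the carbonyl group. It reasoned that anything making C9 more electrophilic would lower the barrier. The acetoxymethyl group should withdraw electrons only inductively through its methylene spacer. The oxazol-2-yl ring, attached directly to C9, should pull density by induction and by conjugation, and it should also take up the density pushed toward C9. The forecaster expected the oxazol-2-yl member to have the lower barrier, and it guessed a size for the gap.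

The level is ωB97M-V/def2-TZVP//B3LYP-D3(BJ)/def2-SVP in the gas phase, the energies are given in electronic energy and a barrier is counted from the separated molecules, unless something else is named. The blind forecast that the oxazol-2-yl member would have the lower barrier holds: the barrier in electronic energy above the separated molecules at ωB97M-V/def2-TZVP//B3LYP-D3(BJ)/def2-SVP in the gas phase for the oxazol-2-yl member, 26.6 kcal/mol, is lower than that for the acetoxymethyl member, 28.6 kcal/mol. On the size of the gap, the blind forecast of 2.0 kcal/mol for the gap by which the oxazol-2-yl member would lie below the other, both barriers taken in electronic energy above the separated molecules at ωB97M-V/def2-TZVP//B3LYP-D3(BJ)/def2-SVP in the gas phase, came out exactly right, which counts as a hit. With the group on C9 swapped, the barrier in electronic energy above the separated molecules at ωB97M-V/def2-TZVP//B3LYP-D3(BJ)/def2-SVP in the gas phase of the oxazol-2-yl member lies 2.0 kcal/mol below that of the acetoxymethyl member.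

Now the transition states, starting at the carbon that carries the group. For the bond it forms, C3-C9 at the transition state of the oxazol-2-yl member, 2.14 Å, is longer than that bond at the transition state of the acetoxymethyl member, 2.10 Å. At the oxygen end of the carbonyl group, C8-O1 at the transition state of the oxazol-2-yl member, 2.00 Å, is shorter than that bond at the transition state of the acetoxymethyl member, 2.07 Å.

Next, how far the bonds have come. The bond orders are of Wiberg's kind, in the IAO basis, at B3LYP-D3(BJ)/def2-SVP. In these terms, the mean share of their change in bond order that the two forming bonds have made at the transition state of the acetoxymethyl member, 39%, and that at the transition state of the oxazol-2-yl member, 40%, are about the same. Within the oxazol-2-yl member, C3-C9 and C8-O1 are about equally far along at the transition state of the oxazol-2-yl member. As for how evenly the two bonds change, the synchronicity at the transition state of the oxazol-2-yl member, 0.96, is larger than that at the transition state of the acetoxymethyl member, 0.85. On position along the path, the transition state is early in both members.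

Then the far end of the step, the product side: the reaction energy in electronic energy between the separate, relaxed molecules of the two sides at ωB97M-V/def2-TZVP//B3LYP-D3(BJ)/def2-SVP in the gas phase for the acetoxymethyl member, -31.0 kcal/mol, and that for the oxazol-2-yl member, -30.8 kcal/mol, are about the same.

Does the C8-O1 distance at the transition state go along with the barrier in this pair?

In this pair the lower barrier in electronic energy above the separated molecules at ωB97M-V/def2-TZVP//B3LYP-D3(BJ)/def2-SVP in the gas phase goes with the shorter C8-O1 distance at the transition state.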